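The ring of atoms in which the bonds change is assembled from the two molecules on the left of `[CH:7]#[N+:5][NH-:9].Fc1cc(F)cc([C:2]#[N:1])c1>>Fc1cc(F)cc(-[c:2]2[nH:9][n:5][cH:7][n:1]2)c1`. As drawn, from left to right, this step is a 1,3-dipolar cycloaddition of a nitrile imine to a cyano group. The nitrile imine `[CH:7]#[N+:5][NH-:9]` is a chain of three heavy atoms, C7, N5 and N9: C7 carries one hydrogen and is triple-bonded to N5, N5 bears the formal positive charge, and N9 bears the formal negative charge and one hydrogen. The other molecule, `Fc1cc(F)cc([C:2]#[N:1])c1`, has its cyano group, C2 triple-bonded to N1, on a benzene ring with fluorine at the two positions meta to that group. The one molecule on the right, `Fc1cc(F)cc(-[c:2]2[nH:9][n:5][cH:7][n:1]2)c1`, is a triazole, a five-membered ring running C2, N9, N5, C7, N1, with the difluorophenyl ring on C2. Two bonds are new: C7-N1 joins the carbon end of the nitrile imine to the nitrogen of the cyano group, and N9-C2 joins the nitrogen end of the nitrile imine to the cyano carbon. No bond between labelled atoms is gone. C7-N5 and N1-C2, each triple on the left, are double bonds in a Kekulé drawing of the triazole. Neither formal charge remains on the right. Throughout this class two molecules become one; a single level serves throughout, B3LYP-D3(BJ)/def2-SVP in the gas phase, for geometries and harmonic frequencies too; a reaction energy here is the product side's energy less the reactant side's, taken between the separate, relaxed molecules of the two sides; 298.15 K, every species an ideal gas at 1 atm. In electronic energy the reaction energy is -84.5 kcal/mol, in free energy -66.2 kcal/mol: this step's correction comes to +18.3 kcal/mol. Two molecules end as one, so free motion has turned into vibration: the entropy term alone comes to +13.5 kcal/mol; zero-point energy and thermal enthalpy make up the other +4.8 kcal/mol of the correction. Over all 22,021 computed steps in which two molecules become one, whatever their class, none larger than 28 non-hydrogen atoms, around a median of +18.1 kcal/mol, four in five of the corrections lie from +16.1 kcal/mol to +19.7 kcal/mol; for a step whose class is not counted, that gives: electronic reaction energy plus 18.1 kcal/mol, margin 2.0 kcal/mol. That margin comes from the classes counted, most of them cycloadditions, and does not hold for every class: many steps that join two molecules add only about 15 kcal/mol. Within the class, over 63 counted steps, the correction has its median at +19.5 kcal/mol; +18.5 kcal/mol to +20.3 kcal/mol holds four of five; this step's own correction lies under that range. The class's rule gives a further step's reaction energy in free energy as its electronic reaction energy plus 19.5 kcal/mol, give or take 1.0 kcal/mol, that range's farthest reach from its median; the margins told here describe the correction's spread, not the reaction energy's accuracy. Here the rule by the count of molecules yields -66.4 kcal/mol and the calculation -66.2 kcal/mol: a gap of 0.2 kcal/mol, inside that rule's margin of 2.0 kcal/mol. Worked with the class's median, -84.5 kcal/mol plus 19.5 kcal/mol comes to -65.0 kcal/mol, 1.2 kcal/mol from the computed -66.2 kcal/mol, outside the class's margin of 1.0 kcal/mol; on this step the rule by the count of molecules is the closer of the two.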